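I begin with what is drawn. The reaction of the 3,5-difluorophenyl member is `O=[N+]([O-])/[CH:6]=[CH:4]/[CH:5]=[CH2:3].Fc1cc(F)cc(C[CH:2]=[O:8])c1>>O=[N+]([O-])[C@@H:6]1[CH:4]=[CH:5][CH2:3][O:8][C@@H:2]1Cc1cc(F)cc(F)c1`. The diene is `[CH2:3]=[CH:5]/[CH:4]=[CH:6]/[N+](=O)[O-]`. Its nitro group sits on C6, and C3 is the methylene end. The aldehyde is `[O:8]=[CH:2]Cc1cc(F)cc(F)c1`. Its carbonyl carbon is C2 and its oxygen is O8. I see two new bonds, C6-C2 and C3-O8. C2 and O8 stay joined, so C6, C4, C5, C3, O8 and C2 close a ring of six atoms. The nitro group stands on a reacting atom in both reactions.

The other member keeps that diene and takes the aldehyde `CN(C)C(=O)C[CH:2]=[O:8]`. One group changes. On the methylene attached to C2, the 3,5-difluorophenyl group gives way to the dimethylcarbamoyl group. The changed group sits on no reacting atom and next to none. The methylene itself is what touches C2.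

What would that do to the barrier? The forecaster reasoned that both groups would pull on the carbonyl through one saturated carbon to a similar degree. The forecaster argued that the contact of the pendant group with the nitro diene would count for more in the endo arrangement. The forecaster pictured the flat fluorinated ring folding over the diene, and it thought this face-to-face contact would be worth a noticeable stabilization. The amide should be compact and polar, and its carbonyl oxygen should sit near the nitro oxygens. The forecaster judged that this contact would cost rather than help. The forecaster concluded that the 3,5-difluorophenyl member would have the lower barrier, and it guessed the size of the gap too.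

Unless the sentence names something else, read every energy as electronic energy at ωB97M-V/def2-TZVP on geometries from B3LYP-D3(BJ)/def2-SVP in the gas phase and every barrier as measured from the separated molecules. The members are compared by their endo transition states, and the exo ones are left out. The blind forecast that the 3,5-difluorophenyl member would have the lower barrier holds: the barrier in electronic energy above the separated molecules at ωB97M-V/def2-TZVP//B3LYP-D3(BJ)/def2-SVP in the gas phase for the dimethylcarbamoyl member, 22.1 kcal/mol, is higher than that for the 3,5-difluorophenyl member, 20.3 kcal/mol. As for the size, the blind forecast of 2.0 kcal/mol for the gap by which the 3,5-difluorophenyl member would lie below the other, both barriers taken in electronic energy above the separated molecules at ωB97M-V/def2-TZVP//B3LYP-D3(BJ)/def2-SVP in the gas phase, came out 0.2 kcal/mol too large, which counts as a hit.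

I write the difference down before going on. The barrier in electronic energy above the separated molecules at ωB97M-V/def2-TZVP//B3LYP-D3(BJ)/def2-SVP in the gas phase of the 3,5-difluorophenyl member lies 1.8 kcal/mol below that of the dimethylcarbamoyl member.

Next I open each transition state. Bond orders are Wiberg bond orders in the IAO basis, at B3LYP-D3(BJ)/def2-SVP. I ask about C6-C2, then about C3-O8, then about how evenly the two change. The two members are about the same in the C6-C2 distance, the C3-O8 distance, the mean share of their change in bond order that the two forming bonds have made and the synchronicity, all at the transition state. I can set the two bonds side by side within the dimethylcarbamoyl member. C3-O8 and C6-C2 are about equally far along at the transition state of the dimethylcarbamoyl member.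

Now the place of the transition state on the path. The transition state is central in both members.

Then the end of the step. The reaction energy in electronic energy between the separate, relaxed molecules of the two sides at ωB97M-V/def2-TZVP//B3LYP-D3(BJ)/def2-SVP in the gas phase for the 3,5-difluorophenyl member, -28.0 kcal/mol, is higher than that for the dimethylcarbamoyl member, -30.5 kcal/mol.

I read the same two barriers once more, this time from the geometry calculation. The barrier in electronic energy above the separated molecules at B3LYP-D3(BJ)/def2-SVP in the gas phase for the 3,5-difluorophenyl member, 13.6 kcal/mol, is lower than that for the dimethylcarbamoyl member, 15.4 kcal/mol.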